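`C#[C:2][C:7](N)=O.C/[CH:5]=[CH:4]\N`

The amide carbon C7 of `C#[C:2][C:7](N)=O` bears an amino group and a doubly bonded oxygen, and it is joined directly to C2, the internal carbon of a terminal alkyne. In `C/[CH:5]=[CH:4]\N` each alkene carbon bears one hydrogen and one further group: C4 an amino group and C5 a methyl group, and these two groups are drawn cis across the double bond. Drawn as a single step, the reaction is `C#[C:2][C:7](N)=O.C/[CH:5]=[CH:4]\N>>C#[C:2][C@H:5](C)[C@H:4](N)[C:7](N)=O`. The steps of its class are taken from two public data sets and computed anew: those in which the same pattern of bonds between the same elements forms, breaks and changes in order.

All four reacting atoms are carbon: C2 and C7 from the alkyne partner, C4 and C5 from the alkene partner. Two bonds form and one breaks. The bond between the alkynyl carbon and the amide carbon is the one that is lost: C7-C2 breaks. The amide carbon gains a new partner as C4-C7 forms, and the alkynyl carbon gains one as C5-C2 forms. C4-C5 drops to a single bond. The two alkene carbons therefore come to stand between C2 and C7. No hydrogen changes its place, and neither nitrogen nor the oxygen takes part in a bond that changes. At the saddle point, the reacting atoms form a ring of four atoms. The product `C#[C:2][C@H:5](C)[C@H:4](N)[C:7](N)=O` is an open chain in which C4 bears a hydrogen, its amino group and the intact amide group, while C5 bears a hydrogen, its methyl group and the ethynyl group; each of the two is a stereocentre with its configuration drawn.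

Both barriers are electronic energies in the gas phase, counted from the separated molecules, on geometries from B3LYP-D3(BJ)/def2-SVP. The barrier of this step: 77.0 kcal/mol at M06-2X/def2-TZVP; 76.1 kcal/mol at ωB97M-V/def2-TZVP; the move, -0.9 kcal/mol. In its class, 189 steps computed alike, the same change comes to +0.1 kcal/mol in the median and to between -1.0 kcal/mol and +1.5 kcal/mol in eight of ten: this step lies inside that span. A small median move, +0.1 kcal/mol: what counts on a next step of this class computed alike is the allowance, 1.4 kcal/mol around the barrier at M06-2X/def2-TZVP with the median added: it held in eight of ten or more of these steps. This step's own sum, 77.1 kcal/mol, misses its barrier at ωB97M-V/def2-TZVP by 1.0 kcal/mol: within the allowance; with nothing added the two barriers lie 0.9 kcal/mol apart; this step is one of the 189 steps counted.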